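In the furan `CS[c:9]1o[cH:8][cH:3][cH:7]1`, the methylthio group sits directly on C9, beside the ring oxygen, while C8, the other carbon bonded to that oxygen, carries a hydrogen. In `COC(=O)C[CH:1]=[O:2]`, the aldehyde carbon C1 carries a hydrogen and a methylene group, and that methylene separates C1 from the methyl ester group. The drawn reaction is `CS[c:9]1o[cH:8][cH:3][cH:7]1.COC(=O)C[CH:1]=[O:2]>>COC(=O)C[C@H:1]1[C@@:9]2(SC)O[C@H:8]([CH:3]=[CH:7]2)[O:2]1`.

Two bonds form, C9-C1 and C8-O2. In the drawn product, C1-O2 drops to a single bond, C9-C7 and C3-C8 drop to a single bond, and C7-C3 rises to a double bond. The ring oxygen of the furan remains bonded to both C8 and C9.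

The step drawn here, read from left to right, is a hetero-Diels-Alder reaction of a diene with a heterodienophile.

The saddle point and the minima on both sides were optimised at B3LYP-D3(BJ)/def2-SVP, and each other level in this discussion is a single point on those geometries. The calculation locates an exo transition state, in which the reacting atoms form a ring of six atoms. How far does the barrier of this saddle point differ from level to level? And what reaction energy does each level assign to the step?

The setting, unless another is named: electronic energy, B3LYP-D3(BJ)/def2-SVP, the gas phase, with a barrier measured from the separated molecules.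

The shifts come before the barriers. For the opening case, with B3LYP-D3(BJ)/def2-SVP as the reference, B3LYP/6-31G(d)//B3LYP-D3(BJ)/def2-SVP gives a barrier, counted from the separated molecules, that is 9.8 kcal/mol higher, in electronic energy in the gas phase. Staying with the name of the geometry's own method, with B3LYP-D3(BJ)/def2-SVP as the reference, B3LYP-D3(BJ)/def2-TZVP//B3LYP-D3(BJ)/def2-SVP gives a barrier, counted from the separated molecules, that is 6.3 kcal/mol higher, in electronic energy in the gas phase. Under a second method name, with B3LYP-D3(BJ)/def2-SVP as the reference, ωB97X-D/def2-SVP//B3LYP-D3(BJ)/def2-SVP gives a barrier, counted from the separated molecules, that is 2.1 kcal/mol higher, in electronic energy in the gas phase. With another basis set under that name, with B3LYP-D3(BJ)/def2-SVP as the reference, ωB97X-D/6-311+G(d,p)//B3LYP-D3(BJ)/def2-SVP gives a barrier, counted from the separated molecules, that is 5.7 kcal/mol higher, in electronic energy in the gas phase. For the third method name, with B3LYP-D3(BJ)/def2-SVP as the reference, M06-2X/def2-TZVP//B3LYP-D3(BJ)/def2-SVP gives a barrier, counted from the separated molecules, that is 5.2 kcal/mol higher, in electronic energy in the gas phase.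

The barriers themselves stand in the same order of levels, behind the reference. The reference level has a barrier that comes to 23.6 kcal/mol in electronic energy above the separated molecules at B3LYP-D3(BJ)/def2-SVP in the gas phase. The opening single point returns a barrier that comes to 33.4 kcal/mol in electronic energy above the separated molecules at B3LYP/6-31G(d)//B3LYP-D3(BJ)/def2-SVP in the gas phase. Next in the series stands a barrier that comes to 29.9 kcal/mol in electronic energy above the separated molecules at B3LYP-D3(BJ)/def2-TZVP//B3LYP-D3(BJ)/def2-SVP in the gas phase. The second method name brings a barrier that comes to 25.7 kcal/mol in electronic energy above the separated molecules at ωB97X-D/def2-SVP//B3LYP-D3(BJ)/def2-SVP in the gas phase. Its other basis set brings a barrier that comes to 29.3 kcal/mol in electronic energy above the separated molecules at ωB97X-D/6-311+G(d,p)//B3LYP-D3(BJ)/def2-SVP in the gas phase. The series closes with a barrier that comes to 28.8 kcal/mol in electronic energy above the separated molecules at M06-2X/def2-TZVP//B3LYP-D3(BJ)/def2-SVP in the gas phase.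

The second question concerns the two ends of the step. The reference level assigns it a reaction energy that comes to 2.9 kcal/mol in electronic energy between the separate, relaxed molecules of the two sides at B3LYP-D3(BJ)/def2-SVP in the gas phase. The opening single point assigns a reaction energy that comes to 12.1 kcal/mol in electronic energy between the separate, relaxed molecules of the two sides at B3LYP/6-31G(d)//B3LYP-D3(BJ)/def2-SVP in the gas phase. Next comes a reaction energy that comes to 9.1 kcal/mol in electronic energy between the separate, relaxed molecules of the two sides at B3LYP-D3(BJ)/def2-TZVP//B3LYP-D3(BJ)/def2-SVP in the gas phase. The second method name brings a reaction energy that comes to -0.2 kcal/mol in electronic energy between the separate, relaxed molecules of the two sides at ωB97X-D/def2-SVP//B3LYP-D3(BJ)/def2-SVP in the gas phase. Its other basis set brings a reaction energy that comes to 3.0 kcal/mol in electronic energy between the separate, relaxed molecules of the two sides at ωB97X-D/6-311+G(d,p)//B3LYP-D3(BJ)/def2-SVP in the gas phase. The third method name brings a reaction energy that comes to 1.6 kcal/mol in electronic energy between the separate, relaxed molecules of the two sides at M06-2X/def2-TZVP//B3LYP-D3(BJ)/def2-SVP in the gas phase.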